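Read the groups on the reacting atoms in `Clc1ccc([N:7]=[N+:9]=[N-:4])cc1.C[C:1]#[C:2]Br>>C[c:1]1[n:7](-c2ccc(Cl)cc2)[n:9][n:4][c:2]1Br`. On the left stands the azide `[N-:4]=[N+:9]=[N:7]c1ccc(Cl)cc1`, a chain of three nitrogens, N7, N9 and N4, with N7 joined to a benzene ring. That ring carries one substituent of its own, a chlorine on the carbon para to the one bearing N7. N9, in the middle of the chain, bears the formal positive charge and has no group on it. N4, at the end of the chain, bears the formal negative charge and has no group on it either. The alkyne `C[C:1]#[C:2]Br` is a small molecule: C1 and C2 are joined by a triple bond, C1 carries a methyl group and C2 carries a bromine. Neither alkyne carbon has a hydrogen, and the two carbons differ in what they bear. The step drawn here, read from left to right, is a 1,3-dipolar cycloaddition of an azide to an alkyne.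

The product is `C[c:1]1[c:2](Br)[n:4][n:9][n:7]1-c1ccc(Cl)cc1`, and the labels show which atoms meet. N7-C1 forms, joining the nitrogen that bears the aryl group to the carbon that bears the methyl group. N4-C2 forms, joining the end nitrogen to the carbon that bears the bromine. These are the two new bonds, and no bond drawn in the reactants breaks. Walk round the ring of the product: C1, N7, N9, N4, C2 and back to C1. That makes five ring atoms, three nitrogens in a row and two carbons. The methyl group on C1 now stands next to the aryl group on N7, and the bromine on C2 stands next to N4, which bears no group. C1-C2, a triple bond in the alkyne, is a ring bond in the product. N7-N9 and N9-N4, drawn as double bonds in the azide, are ring bonds there too. The chlorine stays on the benzene ring, and the methyl group and the bromine stay on their carbons. How far have N7-C1 and N4-C2 come when the path reaches its saddle point?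

Energies are electronic, at B3LYP-D3(BJ)/def2-SVP in the gas phase, counted from the complex of the two partners; how far a bond has come means the share made of its change in Wiberg bond order between the path's two ends. The barrier comes to 22.6 kcal/mol, the reaction energy to -65.7 kcal/mol. The saddle point has N7-C1 at 2.29 Å (bond order 0.23) and N4-C2 at 2.14 Å (bond order 0.30). There the two forming bonds have come 21% of their way on the mean; in its class, 145 steps computed alike, the median is 22% and eight of ten lie between 21% and 24%: this step lies at the lower edge of that span, within a point of its end. These steps split at their median reaction energy, -66.6 kcal/mol: the more downhill half has its saddle points at a median of 21%, the other half at 22%: within a point of each other: in this class the two halves do not part; this step is of the less downhill half. Three classes computed alike, in the order of their median reaction energies, each with that median and with the median of how far the bonds have come at its saddle points: this step's class, 145 steps: -66.6 kcal/mol, 22%; a transfer of two hydrogens from formic acid to a carbonyl group, drawn as one step, 66 steps: -17.7 kcal/mol, 42%; a [2+2] cycloreversion of a beta-lactam to an alkene and an isocyanate, 34 steps: +13.8 kcal/mol, 66%. On a next step of this step's class allow for 2 points to either side of the class's median: eight of ten or more of its steps lie within that.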